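`C[c:7]1[cH:8][cH:6]c(=O)o[cH:5]1.O=[N+]([O-])c1ccc([C:1]#[CH:9])cc1>>C[C:7]1=[CH:8][C@H:6]2C(=O)O[C@@H:5]1[CH:9]=[C:1]2c1ccc([N+](=O)[O-])cc1`

`C[c:7]1[cH:8][cH:6]c(=O)o[cH:5]1.FC(F)(F)[C:1]#[CH:9]>>C[C:7]1=[CH:8][C@@H:6]2C(=O)O[C@H:5]1[CH:9]=[C:1]2C(F)(F)F`

The pair shown is made of two reactions of a single class: from left to right as drawn, a Diels-Alder reaction of a 2-pyrone with an alkyne each time.

Both members start from the same pyrone, a six-membered ring with the ring oxygen next to the carbonyl carbon. Its methyl group stands on C7. The partner on the left-hand side is in each case a terminal alkyne, with C1 triple-bonded to C9 and a hydrogen on C9. The right-hand side of each member is a single bridged bicyclic molecule that holds all the atoms of both starting molecules.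

Two bonds are new on the right: C6-C1 forms and C5-C9 forms. No bond breaks outright. Within the old ring, C8-C7 rises to a double bond, C6-C8 drops to a single bond and C7-C5 drops to a single bond. C1-C9 is a triple bond on the left and a double bond on the right. The carbonyl carbon and the ring oxygen now make up a bridge between C6 and C5.

The one group that is changed stands on C1: a 4-nitrophenyl group in the 4-nitrophenyl member, a trifluoromethyl group in the trifluoromethyl member. On the left-hand side it sits directly on the alkyne carbon C1, an atom whose bonds change. On the right-hand side it sits on that same atom, now a carbon of the C1-C9 double bond and bonded to C6.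

Gas phase and electronic energy are common to the four reaction energies; the four numbers rest on the structures optimised at B3LYP-D3(BJ)/def2-SVP; two reaction energies within 1.0 kcal/mol of each other are too close to call; otherwise the more negative one is named as the lower; both reaction energies are defined alike: the difference between the separate, relaxed molecules of the two sides, with the left-hand side subtracted.

At B3LYP-D3(BJ)/def2-SVP the reaction energy of the 4-nitrophenyl member is -38.9 kcal/mol and that of the trifluoromethyl member -45.9 kcal/mol: the trifluoromethyl member is lower in reaction energy by 7.0 kcal/mol.

At B3LYP-D3(BJ)/def2-TZVP the 4-nitrophenyl member shows a reaction energy of -32.4 kcal/mol, the trifluoromethyl member one of -38.6 kcal/mol, so that the trifluoromethyl member lies 6.2 kcal/mol lower.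

The trifluoromethyl member's reaction energy less the 4-nitrophenyl member's equals the energy of an exchange on paper, in which the trifluoromethyl member's reaction runs forwards and the 4-nitrophenyl member's backwards.

Putting B3LYP-D3(BJ)/def2-TZVP in place of B3LYP-D3(BJ)/def2-SVP shifts the 4-nitrophenyl member's reaction energy by +6.5 kcal/mol and the trifluoromethyl member's by +7.3 kcal/mol; with its sign, the difference is -7.0 kcal/mol before and -6.2 kcal/mol after the change, 0.8 kcal/mol apart.

From 315 reactions of this class 533 pairs were formed and counted: by size, reaction energies shift by 7.0 kcal/mol in the median and differences change by 0.5 kcal/mol; eight in ten differences change by no more than 1.0 kcal/mol; a lower member can be named at B3LYP-D3(BJ)/def2-SVP in 414 pairs: at B3LYP-D3(BJ)/def2-TZVP the same member is lower in 377, the other in none, and the call is too close in 37; that count includes this pair.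

Looking ahead to the next pair of this class, the difference at B3LYP-D3(BJ)/def2-TZVP can be put equal to the one at B3LYP-D3(BJ)/def2-SVP, a rule that is off by 1.0 kcal/mol or less eight times out of ten; in 377 of the 414 ranked pairs the lower member stays the same; single reaction energies are shifted at least twice as much, 7.0 kcal/mol against 0.5 kcal/mol in the median; whether either level is right in itself, these counts do not say.

This pair: a change of 0.8 kcal/mol in the difference, within the 1.0 kcal/mol that covers eight pairs in ten; the ranking is the same both times: the trifluoromethyl member lies lower at B3LYP-D3(BJ)/def2-SVP and at B3LYP-D3(BJ)/def2-TZVP.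

How often such an estimate holds was counted on some computed cases of the class; for further cases it may hold less often.

With the geometries unchanged, a better level, ωB97M-V/def2-TZVP, gives reaction energies of -41.2 kcal/mol for the 4-nitrophenyl member and -47.7 kcal/mol for the trifluoromethyl member.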